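The bonds that have to be made and broken are read from the reaction as drawn, `CO/[CH:8]=[CH:6]\[CH:1]=[CH2:7].N#C[CH:2]=[CH2:3]>>CO[C@@H:8]1[CH:6]=[CH:1][CH2:7][C@@H:2](C#N)[CH2:3]1`. As drawn, from left to right, this step is a Diels-Alder reaction. The diene, `[CH2:7]=[CH:1]/[CH:6]=[CH:8]\OC`, is a chain of four carbons, C7, C1, C6 and C8, drawn with double bonds at C7-C1 and C6-C8; C7 is a methylene end and C8 carries a methoxy group. The dienophile, `[CH2:3]=[CH:2]C#N`, has its double bond at C2-C3, with a cyano group on C2 and a methylene end at C3. Two bonds form: C7-C2 joins the methylene end of the diene to the cyano-bearing carbon, and C8-C3 joins the methoxy-bearing carbon to the methylene end of the dienophile. C7-C1, C6-C8 and C2-C3 each drop to a single bond, and C1-C6 rises to a double bond. No bond breaks outright. At the saddle point the reacting atoms form a ring of six atoms, and this transition state is endo, with the cyano group as the reference group. The product, `CO[C@@H:8]1[CH:6]=[CH:1][CH2:7][C@@H:2](C#N)[CH2:3]1`, holds a new six-membered carbon ring, in which C8 and C2 are drawn as stereocentres. In this class two molecules meet at the saddle point; level, geometries and harmonic frequencies: B3LYP-D3(BJ)/def2-SVP, gas phase; both barriers count from the separated molecules. A barrier with zero-point energy is the electronic barrier plus the change in the energy that vibrations retain at absolute zero. This step has an electronic barrier of 16.5 kcal/mol; with zero-point energy it stands at 18.6 kcal/mol: a correction of +2.1 kcal/mol. 3,922 steps counted for the class: a median correction of +1.7 kcal/mol, four in five between +1.3 kcal/mol and +2.1 kcal/mol; this step's correction lies at the upper end of that range. The rule to carry over: electronic barrier plus 1.7 kcal/mol gives the barrier with zero-point energy, within 0.4 kcal/mol for at least four in five counted steps. 16.5 kcal/mol plus 1.7 kcal/mol makes 18.2 kcal/mol; computed: 18.6 kcal/mol; the gap, 0.4 kcal/mol, lies inside the margin.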